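Can you take me through this step bond by bond, and tell me what margin to keep on a further step of its class?

In `C[C:2]1=[CH:4][CH:1]=[C:12](c2ccccn2)[CH2:6][CH2:3]1.[CH:10]#[CH:13]>>C[c:2]1[cH:4][cH:1][c:12](-c2ccccn2)[cH:6][cH:3]1.[CH2:10]=[CH2:13]`, the bonds to be made are H6-C10 and H3-C13, and the bonds to be broken are H6-C6 and C3-H3. The step drawn here, read from left to right, is a transfer of two hydrogens from a cyclohexadiene to an alkyne, drawn as one step.

Let us take the molecules one at a time. On the left stands a ring of six carbons with two double bonds, and it carries a methyl group and a pyridine ring, the latter joined through the carbon next to its nitrogen. Beside it stands acetylene, with two carbons and two hydrogens. In the ring, C2 bears the methyl group and C12 bears the pyridine ring. C2-C4 and C1-C12 are the two double bonds. C6 and C3 are the ring's two methylene groups, bonded to each other, with C6 next to C12 and C3 next to C2. H6 sits on C6 and H3 sits on C3, and each of these carbons carries one further hydrogen. In acetylene, C10 and C13 are joined by a triple bond and each bears one hydrogen. H6 passes from C6 to C10, and H3 passes from C3 to C13. On the right, C6 and C3 each bear one hydrogen and belong to a benzene ring, in which C2 and C12 stand para to each other. The second product is ethene, in which C10-C13 is a double bond and each of the two carbons bears two hydrogens.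

Reaction energies are differences between the separate, relaxed molecules of the two sides; the comparison is of electronic energies in the gas phase; the geometries come from B3LYP-D3(BJ)/def2-SVP and stay the same at both levels. This step's reaction energy is -46.8 kcal/mol at M06-2X/def2-TZVP and -47.3 kcal/mol at ωB97M-V/def2-TZVP: the reaction energy shifts by -0.5 kcal/mol. Over 46 counted steps of this class, the shift has its median at -0.8 kcal/mol; -1.2 kcal/mol to -0.2 kcal/mol holds eight of ten; this step, one of those counted, lies inside that span. Given a further step of the class, take 0.8 kcal/mol off its reaction energy at M06-2X/def2-TZVP to estimate the one at ωB97M-V/def2-TZVP, allowing 0.6 kcal/mol (how far that span reaches from its median); it is the shift's spread that the margin measures: how near either level comes to the true value is another matter; 0.6 kcal/mol of margin on a median of 0.8 kcal/mol is more than half: what carries to a further step is the direction of the shift more than its size. For this step the rule yields -46.8 kcal/mol less 0.8 kcal/mol, that is -47.6 kcal/mol, where ωB97M-V/def2-TZVP gives -47.3 kcal/mol, 0.3 kcal/mol away, inside the margin; taken over unchanged, the value at M06-2X/def2-TZVP would lie 0.5 kcal/mol from the one at ωB97M-V/def2-TZVP.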